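The bonds to be made and broken stand between the labelled atoms of `[H]/N=C1\[C-:9](C)[C@@H:6](O)[N+:5]1=[O:2]>>[H]/N=C(\[C:9](C)=[CH:6]/O)[N:5]=[O:2]`. Sorted by what happens to the bonds, this step stands with steps that start from one molecule, from a public data set, recomputed at one level, in which likewise a carbon-nitrogen bond breaks and a carbon-carbon single bond becomes a double bond. Membership goes by the changing bonds and by which of them share an atom, not by what else the molecule bears; the largest member has 10 non-hydrogen atoms. C6-N5 is the one bond that breaks, and no bond forms between atoms that are unbonded in the reactant. C9-C6 rises to a double bond. The reactant is a neutral molecule with two formal charges, built on a four-membered ring of three carbons and one nitrogen. N5 carries the positive charge; it is bonded to C6 and to the ring carbon that bears the imine group, and it is double-bonded to O2. C9 carries the negative charge and bears a methyl group; its ring neighbours are C6 and that same imine carbon. C6 is a saturated ring carbon with one hydrogen and one hydroxyl group, and it is a stereocentre as drawn. The imine nitrogen, outside the ring, bears a hydrogen. The product is an open chain with no ring and no formal charges. New in it are an enol unit, in which the double bond C9-C6 joins the methyl-bearing C9 to C6 with its hydrogen and hydroxyl group, and a nitroso group, in which N5 is bonded to the imine carbon and to O2. The two barriers are taken from the minimum at the reactant end of the path; one level serves throughout, B3LYP-D3(BJ)/def2-SVP, for geometries and harmonic frequencies too; free energies are for an ideal gas at 1 atm, 298.15 K; in this class one molecule passes through the saddle point. The Gibbs free energy of activation is the electronic barrier plus the changes in zero-point energy and thermal enthalpy, plus the entropy term, which is minus the temperature times the change in entropy. In free energy the barrier of this step reads 9.1 kcal/mol, in electronic energy 9.6 kcal/mol: they differ by the correction, -0.5 kcal/mol. The class is counted over 74 steps: their median correction is -1.0 kcal/mol, and four in five of them fall between -1.6 kcal/mol and -0.5 kcal/mol; the step told here lies at the upper end of that range. An estimate for a further step of the class: its electronic barrier with 1.0 kcal/mol taken off, give or take 0.6 kcal/mol; at least four counted steps in five bear that out. Checked on this step itself: 8.6 kcal/mol from the rule, 9.1 kcal/mol from the calculation, a distance of 0.5 kcal/mol, inside the margin.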